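The bond changes come first, read from this step: `[Rh+2:5]<-1<-2<-3<-4([O:4]C(=[O:1])C)(<-[n:3]5c(-c6[cH:6]ccs6)ccnc5N5CCN(CC5)S(=O)(c5ccccc5)=O)<-[c]5([c]4([c]1(C)[c]3(C)[c-]25C)C)C>>[Rh+2:5]<-1<-2<-3<-4<-5(<-[c]6([c-]4([c]1([c]2([c]63C)C)C)C)C)([c:6]1ccsc1-c1ccnc(N2CCN(S(c3ccccc3)(=O)=O)CC2)[n:3]51)<-[O:4]=C([OH:1])C`. As drawn, Rh5-C6 and H6-O1 form, and C6-H6 breaks. The step is a carbon-hydrogen cleavage at rhodium in which a bound carboxylate takes the hydrogen. An arrow shows a ligand atom that lends electrons to the metal, and arrows from neighbouring carbons stand for one side-on hold. The source of both energies and geometries is OrbMol v2, which is a neural network potential.

What sits on the metal? At the start Rh5 holds pentamethylcyclopentadienyl and acetate. Acetate holds the metal through O4, and its other oxygen, O1, stands free on the same carbon. A further donor is N3 of a pyrimidine ring, and the carbon beside N3 carries a thiophene. Thiophene carbon C6, which bears H6, lies next to the carbon joined to the pyrimidine. The pyrimidine carbon between its ring nitrogens bears a piperazine, whose far nitrogen carries a phenylsulfonyl group. At the start C6 is within reach of Rh5, a contact that is not drawn. The whole holds one positive charge, with no counterion. The barrier is counted from the form with a free carboxylate arm, not from the chelate. In the final form, acetic acid remains on the metal through O4, and rhodium, C6, the linking carbons and N3 complete a five-membered ring.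

The forecaster saw the drawing, the type of step and a note on the start, and no number. With C6 already leaning toward the metal, it reasoned, much of the cost of bringing the arene in had been paid, and the barrier should be modest. The free oxygen O1 sat well placed to take H6 through a six-membered arrangement, and the cationic metal, which the forecaster mistook for electron-rich though it is electron-poor, helped acidify the C6-H6 bond. Against this it weighed the thiophene ring, which splays its substituents outward and slightly strains the new metallacycle, and the bulky methylated ring crowding the site, while the distant sulfonyl piperazine should matter little. It judged the saddle point fairly late in metal-carbon bonding, with the C6 contact nearly a full bond and H6 roughly shared between C6 and O1. For the energy change, it set a strong metal-aryl bond and a bound acetic acid against the lost metal-acetate and carbon-hydrogen bonds, and found that these nearly cancelled. Allowing for the charge stabilisation the gas-phase cation lost from the anionic oxygen, it settled on a roughly thermoneutral step, slightly downhill.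

The calculation now answers each point in turn. OrbMol v2 imitates ωB97M-V/def2-TZVPD; a small network taught at this level on similar steps corrected the electronic energies. Zero-point energy is left out of the electronic energies, and a hydrogen moves in this step. Gas-phase electronic energy is meant, measured from the first minimum. The path climbs to a saddle point 9.3 kcal/mol above the start. The path was followed from a single initial conformer. The guess for the barrier, 12.0 kcal/mol, turned out 2.7 kcal/mol too high. Counted from the start, the final form is 8.4 kcal/mol lower, and the profile gives 17.7 kcal/mol for the reverse step. For end minus start the forecast came to -2.0 kcal/mol, 6.4 kcal/mol too high.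

The geometry follows, bond by bond. At the saddle point Rh5-C6 reads 2.21 Å; it is 2.56 Å at the start and 2.02 Å at the end. The forecast of 2.16 Å for Rh5-C6 at the saddle point turned out 0.05 Å too short. How far has the hydrogen moved at the transition state? At the start C6-H6 is 1.08 Å, at the saddle point 1.31 Å. The guess of 1.35 Å for C6-H6 at the saddle point was 0.04 Å too long. H6-O1 runs from 1.31 Å at the saddle to 0.98 Å at the end. The angle C6-H6-O1 is 172° in the transition structure. The remaining contacts complete the picture. At the start Rh5-N3 is 2.19 Å, at the transition state 2.23 Å, at the end 2.21 Å. At the saddle point Rh5-O4 comes to 2.12 Å; it is 2.08 Å at the start and 2.18 Å at the end. The angle O4-Rh5-C6 is 93° at the transition state. The angle N3-Rh5-C6 goes from 77° in the transition structure to 79° at the end.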